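`COC(=O)c1ccc([C@H:9]2[CH:5]=[CH:6][CH2:1][C:3](=O)[O:2]2)cc1`

On the drawing, C9 bears a benzene ring with an ester group para to it, and C9 is also bonded to the ring oxygen O2 and to the alkene carbon C5. C5 is double-bonded to C6, C6 is joined to the methylene carbon C1, and C1 is bonded to the carbonyl carbon C3, which is bonded to O2. The lactone ring has six members. The whole change reads `COC(=O)c1ccc([C@H:9]2[CH:5]=[CH:6][CH2:1][C:3](=O)[O:2]2)cc1>>COC(=O)c1ccc(/[CH:9]=[CH:5]/[CH:6]=[CH2:1])cc1.O=[C:3]=[O:2]`. Two bonds break, C1-C3 and C9-O2. C1-C6, C5-C9 and O2-C3 each rise to a double bond, and C6-C5 drops to a single bond. As drawn, from left to right, this step is a retro-hetero-Diels-Alder loss of carbon dioxide from a 3,6-dihydro-2-pyranone to a diene.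

The forecaster pictured both bonds breaking in one pericyclic motion. It reasoned that this should need thermal activation even with carbon dioxide as the leaving fragment. It expected the aryl ring on C9 to lower that cost somewhat. The forecaster reasoned that the carbon-oxygen bond should stretch ahead of the carbon-carbon bond and help in the same way. For the energy balance, the forecaster reasoned that two single bonds would be traded for two new double-bond links plus the strong second carbonyl bond of carbon dioxide. It expected conjugation of the new diene with the arene to help, and it expected the step to run downhill.

What follows is electronic energy at ωB97M-V/def2-TZVP on geometries from B3LYP-D3(BJ)/def2-SVP in the gas phase wherever nothing else is named, with each barrier counted from the reactant at its lowest located minimum. How high is the climb? The calculation finds a barrier in electronic energy above the reactant at its lowest located minimum at ωB97M-V/def2-TZVP//B3LYP-D3(BJ)/def2-SVP in the gas phase that comes to 38.7 kcal/mol. The blind forecast of 35.0 kcal/mol for the barrier in electronic energy above the reactant at its lowest located minimum at ωB97M-V/def2-TZVP//B3LYP-D3(BJ)/def2-SVP in the gas phase came out 3.7 kcal/mol too low. Where does the step end? The two sides are separated by a reaction energy of -1.9 kcal/mol in electronic energy between the separate, relaxed molecules of the two sides at ωB97M-V/def2-TZVP//B3LYP-D3(BJ)/def2-SVP in the gas phase. The blind forecast of -8.0 kcal/mol for the reaction energy in electronic energy between the separate, relaxed molecules of the two sides at ωB97M-V/def2-TZVP//B3LYP-D3(BJ)/def2-SVP in the gas phase came out 6.1 kcal/mol too low.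

Now the other kinds of energy at the same saddle point. With zero-point energy included, the step has a barrier in electronic energy with zero-point energy above the reactant at its lowest located minimum at ωB97M-V/def2-TZVP//B3LYP-D3(BJ)/def2-SVP in the gas phase that comes to 36.5 kcal/mol. Next along the line stands a barrier in enthalpy above the reactant at its lowest located minimum at ωB97M-V/def2-TZVP//B3LYP-D3(BJ)/def2-SVP in the gas phase that comes to 36.8 kcal/mol. Then comes a barrier in free energy (harmonic, 1 atm) above the reactant at its lowest located minimum at ωB97M-V/def2-TZVP//B3LYP-D3(BJ)/def2-SVP in the gas phase that comes to 36.9 kcal/mol. The low modes give a barrier in free energy (low modes after Grimme, 1 atm) above the reactant at its lowest located minimum at ωB97M-V/def2-TZVP//B3LYP-D3(BJ)/def2-SVP in the gas phase that comes to 36.5 kcal/mol. The standard state of a free energy for dissolved molecules is the fixed reference concentration at which each species is counted, in place of a fixed reference pressure of gas. On that footing the step has a barrier in free energy (harmonic, 1 M) above the reactant at its lowest located minimum at ωB97M-V/def2-TZVP//B3LYP-D3(BJ)/def2-SVP in the gas phase that comes to 36.9 kcal/mol and a barrier in free energy (low modes after Grimme, 1 M) above the reactant at its lowest located minimum at ωB97M-V/def2-TZVP//B3LYP-D3(BJ)/def2-SVP in the gas phase that comes to 36.5 kcal/mol. As a shift between kinds, going from electronic energy to electronic energy with zero-point energy at B3LYP-D3(BJ)/def2-SVP in the gas phase lowers the barrier, counted from the reactant at its lowest located minimum, by 2.2 kcal/mol. In the same way, going from electronic energy to enthalpy at B3LYP-D3(BJ)/def2-SVP in the gas phase lowers the barrier, counted from the reactant at its lowest located minimum, by 2.0 kcal/mol. For the free energy, going from electronic energy to free energy (harmonic, 1 atm) at B3LYP-D3(BJ)/def2-SVP in the gas phase lowers the barrier, counted from the reactant at its lowest located minimum, by 1.8 kcal/mol. With the low modes treated, going from electronic energy to free energy (low modes after Grimme, 1 atm) at B3LYP-D3(BJ)/def2-SVP in the gas phase lowers the barrier, counted from the reactant at its lowest located minimum, by 2.3 kcal/mol.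

Now the same structures at other levels. With the saddle point and the minima on both sides kept as optimised at B3LYP-D3(BJ)/def2-SVP, the barrier in electronic energy above the reactant at its lowest located minimum in the gas phase comes to 31.4 kcal/mol at B3LYP-D3(BJ)/def2-SVP, 29.6 kcal/mol at B3LYP/6-31G(d), 30.2 kcal/mol at B3LYP-D3(BJ)/6-31G(d), 40.6 kcal/mol at ωB97X-D/def2-SVP and 38.7 kcal/mol at ωB97M-V/def2-TZVP. Taken one at a time, in electronic energy in the gas phase, the change from B3LYP-D3(BJ)/def2-SVP to B3LYP/6-31G(d)//B3LYP-D3(BJ)/def2-SVP lowers the barrier, counted from the reactant at its lowest located minimum, by 1.8 kcal/mol. The next change is this: in electronic energy in the gas phase, the change from B3LYP-D3(BJ)/def2-SVP to B3LYP-D3(BJ)/6-31G(d)//B3LYP-D3(BJ)/def2-SVP lowers the barrier, counted from the reactant at its lowest located minimum, by 1.2 kcal/mol. For the remaining one, in electronic energy in the gas phase, the change from B3LYP-D3(BJ)/def2-SVP to ωB97X-D/def2-SVP//B3LYP-D3(BJ)/def2-SVP raises the barrier, counted from the reactant at its lowest located minimum, by 9.2 kcal/mol.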